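`O=[C:4]=[CH:8]Br.BrC=[C:9]=[O:5]`

Which bonds among C4, C8, C9 and O5 have to be made, and which have to be broken, in this reaction: `O=[C:4]=[CH:8]Br.BrC=[C:9]=[O:5]>>O=[C:4]1[C@H:8](Br)/[C:9](=C\Br)[O:5]1`? As drawn, from left to right, this step is a [2+2] cycloaddition of two ketenes to a 4-alkylidene beta-lactone (the diketene type). Take the new bonds: C8-C9 forms and C4-O5 forms. Is anything cut outright? No: C8-C4 drops to a single bond and C9-O5 drops to a single bond, and the two atoms of each pair stay joined.

What are the two molecules? You are looking at the same ketene twice, a chain of oxygen, carbon and carbon with a bromine and a hydrogen on the end carbon. In the molecule that supplies C4 and C8, C4 is the central carbon, double-bonded to its own oxygen and to C8, and C8 is the end carbon with the bromine and the hydrogen. In the other molecule, C9 is the central carbon and O5 is its oxygen. The end carbon on C9 carries no label, and it holds that molecule's bromine and hydrogen.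

Which atoms take on a new partner, then? One molecule offers its two carbons, C4 and C8. The other offers its central carbon and its oxygen, C9 and O5. The unlabelled end carbon and the oxygen on C4 gain no new bond.

What is new in the product? You now have a four-membered ring of C4, C8, C9 and O5. C4 bears its carbonyl oxygen and O5, C8 bears its bromine and hydrogen as a stereocentre, and C9 bears O5 and a double bond to the bromine-bearing carbon outside the ring.

On geometries from B3LYP-D3(BJ)/def2-SVP throughout: electronic energies in the gas phase, with barriers from the separated molecules. From B3LYP/def2-SVP to B3LYP-D3(BJ)/def2-SVP this step's barrier goes from 22.0 kcal/mol to 16.1 kcal/mol: by -5.9 kcal/mol. Over 266 steps of the class, computed alike, that change has a median of -6.1 kcal/mol; its middle eight tenths run from -7.6 kcal/mol to -4.8 kcal/mol: this step lies inside that span. In eight of ten or more of these steps the class's median, added to the barrier at B3LYP/def2-SVP, gave the barrier at B3LYP-D3(BJ)/def2-SVP to within 1.5 kcal/mol: on a next step of the class computed alike allow for that much. This step's own sum, 15.9 kcal/mol, misses its barrier at B3LYP-D3(BJ)/def2-SVP by 0.2 kcal/mol: within the allowance.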